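The bonds to be made and broken run between the labelled atoms of `O=[C:9]1[CH2:8][C:4](Br)=[C:5](C(F)(F)F)[CH2:3][O:1]1>>O=[C:9]=[O:1].FC(F)(F)[C:5]([C:4](Br)=[CH2:8])=[CH2:3]`.

As drawn, from left to right, this step is a retro-hetero-Diels-Alder loss of carbon dioxide from a 3,6-dihydro-2-pyranone to a diene.

On the left stands a six-membered ring of five carbons and one oxygen. O1 is the ring oxygen, bonded to C3 and to the carbonyl carbon C9, whose second oxygen sits outside the ring. C9 is also bonded to C8, a methylene carbon with two hydrogens. C8 is bonded to C4, which carries the bromine, and C4 is double-bonded to C5, which carries the trifluoromethyl group. C5 is bonded to C3, a methylene carbon with two hydrogens that links back to O1.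

Two bonds break: C8-C9 and C3-O1. O1-C9 rises to a double bond, which gives carbon dioxide from C9 and its two oxygens. C8-C4 rises to a double bond. C5-C3 rises to a double bond. C4-C5 drops to a single bond. The second product is a diene with the four-carbon chain C8, C4, C5, C3, where C8 and C3 are its methylene ends, and the bromine and the trifluoromethyl group stand on its two inner carbons.

All barriers rest on electronic energies from B3LYP-D3(BJ)/def2-SVP; every barrier is taken from the reactant at its lowest located minimum; the structures are the gas-phase ones throughout, and a solvent model is laid on them in single-point calculations. This step's barrier is 40.3 kcal/mol in the gas phase and 39.7 kcal/mol in a conductor-like polarizable continuum model of toluene, a shift of -0.6 kcal/mol with the change of medium. In the class as counted, 493 steps, the barrier shifts by a median of -1.2 kcal/mol, in eight of ten steps by -2.2 kcal/mol to -0.4 kcal/mol; this step is one of the counted; it lies within that span. Where a further step of this class comes in, to get the barrier in the conductor-like model of toluene, take 1.2 kcal/mol off the one in the gas phase, plus or minus 1.0 kcal/mol, the span's greatest distance from the median; what the margin covers is the shift's spread among the counted steps, not a model's error; the margin of this class is larger than half of its median shift (1.0 kcal/mol against 1.2 kcal/mol): in eight of ten counted steps the barrier shifts the same way, by -2.2 kcal/mol at one end and -0.4 kcal/mol at the other. Taking this step as the case, 40.3 kcal/mol less 1.2 kcal/mol is 39.1 kcal/mol, and the calculation in the conductor-like model of toluene has 39.7 kcal/mol, a distance of 0.6 kcal/mol, inside the margin; the barrier in the gas phase, left as it is, lies just as far from the value computed in the conductor-like model of toluene, 0.6 kcal/mol.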